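I begin with the bonds to be made and broken, and I read them off this drawing: `C[Si](C)(C)C[C:7]#[N+:8][CH-:3][C:9](C(F)(F)F)=[O:2]>>C[Si](C)(C)C[c:7]1[n:8][cH:3][c:9](C(F)(F)F)[o:2]1`. C7-O2 is the new bond. No bond is marked as breaking. C9-O2 drops to a single bond. C3-C9 rises to a double bond. C7-N8 is drawn as a triple bond on the left and stands in the ring on the right. On the left, N8 carries the formal plus charge and C3 the formal minus charge. On the right, both formal charges are gone. The product is a five-membered ring. The trifluoromethyl group stays on C9, and the silicon-bearing methylene arm stays on C7.

The step drawn here, read from left to right, is a ring closure of a C-acyl nitrile ylide to an oxazole.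

Now my questions. How high is the barrier? From which zero do I count it? What does it become at other levels? What does it become in another medium?

I need an energy now. Unless something else is named, an energy here is an electronic energy at ωB97M-V/def2-TZVP on geometries from B3LYP-D3(BJ)/def2-SVP in the gas phase and a barrier is counted from the reactant at its lowest located minimum. The calculation gives a 1.3 kcal/mol barrier at ωB97M-V/def2-TZVP//B3LYP-D3(BJ)/def2-SVP in the gas phase, in electronic energy, above the reactant at its lowest located minimum.

Next, the zero. One molecule reacts here, so there are no two partners to separate. The path does have a minimum at its reactant end, a starting point of its own. From that zero I get a 1.2 kcal/mol barrier at ωB97M-V/def2-TZVP//B3LYP-D3(BJ)/def2-SVP in the gas phase, in electronic energy, above the minimum at the reactant end of the path.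

Now I keep the structures and swap the method. The barrier in electronic energy above the reactant at its lowest located minimum in the gas phase, always with the saddle point and the minima on both sides as optimised at B3LYP-D3(BJ)/def2-SVP, comes to 2.5 kcal/mol at B3LYP-D3(BJ)/def2-SVP, 2.6 kcal/mol at B3LYP/6-31G(d), 2.4 kcal/mol at PBE0-D3(BJ)/def2-SVP, 3.2 kcal/mol at ωB97X-D/def2-TZVP and 1.3 kcal/mol at ωB97M-V/def2-TZVP.

I take the shifts one by one, each measured from the level of the geometries. Going from B3LYP-D3(BJ)/def2-SVP to B3LYP/6-31G(d)//B3LYP-D3(BJ)/def2-SVP, in electronic energy in the gas phase, moves the barrier, counted from the reactant at its lowest located minimum, by 0.1 kcal/mol: the two values count as about the same. Now the second swap. Going from B3LYP-D3(BJ)/def2-SVP to PBE0-D3(BJ)/def2-SVP//B3LYP-D3(BJ)/def2-SVP, in electronic energy in the gas phase, moves the barrier, counted from the reactant at its lowest located minimum, by 0.1 kcal/mol: the two values count as about the same. And the third swap. Going from B3LYP-D3(BJ)/def2-SVP to ωB97X-D/def2-TZVP//B3LYP-D3(BJ)/def2-SVP, in electronic energy in the gas phase, moves the barrier, counted from the reactant at its lowest located minimum, by 0.7 kcal/mol: the two values count as about the same.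

Last comes the medium. For one solvent I have two continuum models. At B3LYP-D3(BJ)/def2-SVP, in electronic energy, a conductor-like polarizable continuum model of acetonitrile in place of the gas phase raises the barrier, counted from the reactant at its lowest located minimum, by 2.7 kcal/mol. I turn to the second model. At B3LYP-D3(BJ)/def2-SVP, in electronic energy, the SMD (solvation model based on density) continuum model of acetonitrile in place of the gas phase raises the barrier, counted from the reactant at its lowest located minimum, by 2.6 kcal/mol. The other solvent also comes with two models. At B3LYP-D3(BJ)/def2-SVP, in electronic energy, a conductor-like polarizable continuum model of toluene in place of the gas phase raises the barrier, counted from the reactant at its lowest located minimum, by 1.4 kcal/mol. Then its second model. At B3LYP-D3(BJ)/def2-SVP, in electronic energy, the SMD (solvation model based on density) continuum model of toluene in place of the gas phase raises the barrier, counted from the reactant at its lowest located minimum, by 1.5 kcal/mol.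

Where does the step lead? The step has a reaction energy of -39.3 kcal/mol at ωB97M-V/def2-TZVP//B3LYP-D3(BJ)/def2-SVP in the gas phase, in electronic energy, between the minima at the two ends of the path. It also has a reaction energy of -31.5 kcal/mol at B3LYP-D3(BJ)/def2-SVP in the gas phase, in electronic energy, between the minima at the two ends of the path.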